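Looking at `N[O:1][CH3:3].C[C:8](C)=[CH:2]N>>C[C:8](C)([O:1]N)[CH:2](N)[CH3:3]`, the forecaster pictured a single event with the methyl group bridging between its old oxygen and its new carbon. The drawing shows the atoms involved. C3 is the methyl carbon on O1, and O1 also carries an amino group. C2 carries another amino group, and C8 carries two methyl groups. C2 and C8 are joined by the double bond. C3-O1 breaks, while C3-C2 and O1-C8 form, and C8-C2 drops to a single bond.

How high should such a step be? The forecaster judged the direct addition of a single bond across a double bond to be intrinsically unfavourable. It reasoned that no orbital pathway would let all three bonds reorganise smoothly. The forecaster expected the methyl group to travel in an in-plane, nearly inverted fashion. The forecaster mistakenly reasoned that the amino group on C2 should make that carbon a reasonable nucleophile toward C3, and that the same push should build positive character at the tertiary C8; in an enamine that push makes the far carbon, C8, the nucleophilic one. The amino group on O1 was thought to ease the loosening of C3-O1 only slightly. The forecaster concluded that this help would fall short, and that the four-centre geometry would set the height of the barrier.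

What shape should the saddle point have? The forecaster expected C3-O1 to be clearly stretched beyond its normal value. It expected O1-C8 to be the longer of the two, since, on its mistaken view of the enamine, O1 would have to wait for charge to gather at C8. The transition state should sit near the middle of the path, with bond making and bond breaking about equally advanced.

What does the optimised structure look like? Partner A is `[CH3:3][O:1]N`, which bears O1 and C3, and partner B is `C[C:8](C)=[CH:2]N`, which bears C2 and C8. The path runs in one stage. The old bond of partner A runs from C3-O1 at 1.41 Å at the reactant end of the path to C3-O1 at 2.09 Å at the transition state. The forecast of 1.95 Å for C3-O1 came out 0.14 Å too short, which counts as a hit.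

The new bond at oxygen appears as O1-C8 at 1.96 Å. The forecast of 2.05 Å for O1-C8 came out 0.09 Å too long, which counts as a hit. O1-C8 at the transition state, 1.96 Å, is shorter than C3-O1, 2.09 Å. The guess that O1-C8 would be the longer of the two did not hold. The same bond ends up as O1-C8 at 1.45 Å at the product end of the path. The new bond at the methyl carbon has C3-C2 at 2.37 Å at the transition state, against C3-C2 at 1.53 Å at the product end of the path.

Bond orders are the next measure, and by bond order is meant the Wiberg bond order in the IAO basis, by charge the IAO charge, at B3LYP-D3(BJ)/def2-SVP. How far have the bonds come at the saddle point? The calculation has C3-O1 with a bond order of 0.41 at the transition state, O1-C8 with a bond order of 0.37 and C3-C2 with a bond order of 0.39. The bond order of C3-C2 at the transition state, 0.39, and that of O1-C8, 0.37, are about the same. The old double bond appears as C8-C2 with a bond order of 1.36 at the transition state. Set against the two ends of the path, C3-O1 stands at 59% of its change in bond order, and O1-C8 stands at 41% of its change in bond order. For the bond at the methyl carbon, C3-C2 stands at 39% of its change in bond order. C3-O1 is further along than O1-C8 at the transition state, and O1-C8 and C3-C2 are about equally far along at the transition state. The three forming and breaking bonds have made 46% of their change in bond order on average at the transition state. The blind forecast that the transition state would be central holds: the saddle point is central.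

Which orbitals face each other? Partner A offers the HOMO of partner A at -6.9 eV at B3LYP-D3(BJ)/def2-SVP and the LUMO of partner A at 1.5 eV at B3LYP-D3(BJ)/def2-SVP. Partner B offers the HOMO of partner B at -5.1 eV at B3LYP-D3(BJ)/def2-SVP and the LUMO of partner B at 1.3 eV at B3LYP-D3(BJ)/def2-SVP. The gap from the HOMO of partner A to the LUMO of partner B at B3LYP-D3(BJ)/def2-SVP, 8.1 eV, is larger than the gap from the HOMO of partner B to the LUMO of partner A at B3LYP-D3(BJ)/def2-SVP, 6.7 eV.

Which way does charge travel between the two molecules? Partner B has given up 0.18 e of charge at the transition state, and partner A has taken up 0.18 e of charge at the transition state. The methyl carbon shows -0.15 e on C3 at the reactant end of the path and -0.36 e on C3 at the transition state. The oxygen it is leaving shows -0.32 e on O1 at the reactant end of the path and -0.35 e on O1 at the transition state.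

What does all this cost? For the energies that follow, barriers are counted from the complex of the two partners; unless something else is named they are given in electronic energy, in the gas phase, at M06-2X/def2-TZVP//B3LYP-D3(BJ)/def2-SVP. The calculation asks for 69.7 kcal/mol of electronic energy to distort partner A into its transition-state shape at B3LYP-D3(BJ)/def2-SVP in the gas phase. Partner B calls for 8.5 kcal/mol of electronic energy to distort partner B into its transition-state shape at B3LYP-D3(BJ)/def2-SVP in the gas phase. Between the two stands an electronic interaction energy of -9.6 kcal/mol between the two distorted partners at the transition state at B3LYP-D3(BJ)/def2-SVP in the gas phase. For the step as a whole, the calculation has a -19.9 kcal/mol reaction energy in electronic energy between the minima at the two ends of the path at M06-2X/def2-TZVP//B3LYP-D3(BJ)/def2-SVP in the gas phase.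

How high is the climb, then? One figure for it is a barrier of 68.5 kcal/mol in electronic energy above the separated molecules at B3LYP-D3(BJ)/def2-SVP in the gas phase. The second figure is a barrier of 84.5 kcal/mol in electronic energy above the complex of the two partners at M06-2X/def2-TZVP//B3LYP-D3(BJ)/def2-SVP in the gas phase. The blind forecast of 55.0 kcal/mol for the barrier in electronic energy above the complex of the two partners at M06-2X/def2-TZVP//B3LYP-D3(BJ)/def2-SVP in the gas phase came out 29.5 kcal/mol too low.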